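`C=C(c1c(F)c(F)c(F)c(F)c1F)/[CH:3]=[CH:9]\[CH:8]=[CH:2]/[CH3:6]>>C=C(c1c(F)c(F)c(F)c(F)c1F)[CH2:3]/[CH:9]=[CH:8]\[CH:2]=[CH2:6]`

`C=C(c1ccc(C(F)(F)F)cc1)/[CH:3]=[CH:9]\[CH:8]=[CH:2]/[CH3:6]>>C=C(c1ccc(C(F)(F)F)cc1)[CH2:3]/[CH:9]=[CH:8]\[CH:2]=[CH2:6]`

The two reactions drawn here belong to one class: read from left to right, each is a [1,5]-sigmatropic hydrogen shift.

One change separates the two structures: the aryl group. The pentafluorophenyl member carries a benzene ring with fluorine on all five free ring positions. The 4-(trifluoromethyl)phenyl member carries a benzene ring with four ring hydrogens and a trifluoromethyl group opposite the point of attachment. The rest of the drawing is common to both.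

Each reactant is an open seven-carbon chain with three conjugated carbon-carbon double bonds. Walking along it: a terminal methylene, the unlabelled alkene carbon bearing the aryl group, then C3, C9, C8 and C2, and finally the methyl carbon C6, which holds H6.

In both reactions H6-C3 forms and H6-C6 breaks. In the same step C6-C2 rises to a double bond, C8-C9 rises to a double bond, C2-C8 drops to a single bond and C9-C3 drops to a single bond.

The changed group stands next to a reacting atom: its carrier carbon is bonded to C3, the atom that gains H6. That carrier carbon neither gains nor loses a bond as drawn, and its double bond to the terminal methylene is there on both sides.

Each product is still an open seven-carbon chain. C3 is now a methylene group between the aryl-bearing alkene carbon and C9, a double bond joins C8 and C9, and another joins C2 and C6, with C6 as a new terminal methylene.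

The barriers are given in electronic energy, all of them at B3LYP-D3(BJ)/def2-SVP; both media use one set of geometries, optimised in the gas phase; the two barriers have the same kind of zero: the reactant at its lowest located minimum; which barrier is the lower is said only for gaps over 1.0 kcal/mol.

In the gas phase one finds a barrier of 38.9 kcal/mol for the pentafluorophenyl member and of 37.9 kcal/mol for the 4-(trifluoromethyl)phenyl member, a gap of 1.0 kcal/mol: too close to call.

The pentafluorophenyl member comes to a barrier of 39.4 kcal/mol in a conductor-like polarizable continuum model of toluene, the 4-(trifluoromethyl)phenyl member to one of 38.1 kcal/mol; the 4-(trifluoromethyl)phenyl member's is the lower by 1.3 kcal/mol.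

The barriers move by +0.5 kcal/mol for the pentafluorophenyl member and by +0.2 kcal/mol for the 4-(trifluoromethyl)phenyl member between the gas phase and the conductor-like model of toluene; the gap between the two, counted as the 4-(trifluoromethyl)phenyl member's barrier less the pentafluorophenyl member's, changes from -1.0 kcal/mol to -1.3 kcal/mol, by 0.3 kcal/mol.

Taking the counted pairs of the class together, 155 pairs of 114 reactions, the same change of medium moves a barrier by 0.2 kcal/mol in the median and a pair's gap by 0.1 kcal/mol, sizes without sign; eight of ten gaps move by 0.3 kcal/mol or less; of the 61 pairs whose gap is called in the gas phase, the order in the conductor-like model of toluene is the same in 59, the reverse in none and too close to call in 2; this pair is one of those counted.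

When a further pair of the class is taken up, carry the gap over from the gas phase to the conductor-like model of toluene unchanged and allow 0.3 kcal/mol, which covers eight cases of ten; a barrier by itself moves by 0.2 kcal/mol in the median, at least twice as far as a gap (0.1 kcal/mol); these numbers leave aside how near the continuum model comes to the truth.

Here the gap moves by 0.3 kcal/mol, which is within the allowance of 0.3 kcal/mol; too close to call in the gas phase, the pair's order is called in the conductor-like model of toluene: the 4-(trifluoromethyl)phenyl member has the lower barrier.

How often such an estimate holds was counted on some computed cases of the class; for further cases it may hold less often.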